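How close can somebody get to this transition state with nothing but the drawn structures to go on?

Let us begin with what the forecaster could see and what it could not. It saw the structures, the bonds that change, the level, the medium and what was asked. It saw no number from the calculation. You can look at the same drawing: `[CH2:6]=[O+:9][O-:3].Fc1c(F)c(F)c([CH:2]=[CH2:1])c(F)c1F>>Fc1c(F)c(F)c([C@H:2]2[CH2:6][O:9][O:3][CH2:1]2)c(F)c1F`. The step drawn here, read from left to right, is a 1,3-dipolar cycloaddition of a carbonyl oxide to an alkene. Partner A is `[CH2:6]=[O+:9][O-:3]`, which bears O3, C6 and O9, and partner B is `[CH2:1]=[CH:2]c1c(F)c(F)c(F)c(F)c1F`, which bears C1 and C2. In partner A the atoms run C6, O9, O3, with the formal positive charge on O9 and the formal negative charge on O3. C2 carries the pentafluorophenyl ring, and C1 is the terminal carbon of the alkene. Two bonds form, C6-C2 and O3-C1. The product holds a five-membered ring with two neighbouring oxygens.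

Now follow the forecaster's reasoning. The forecaster reasoned that no bond would break outright. It expected the barrier to be set by the distortion needed to bend the two partners toward each other. It expected the loss of translational and rotational freedom to add a penalty in free energy on top of the electronic barrier. The forecaster reasoned that O3 would act as the nucleophilic end toward an electron-poor alkene, and that C1 would be the natural site for the first real bond. It expected C2 to lag, with O3-C1 the shorter of the two forming bonds and C6-C2 noticeably longer. The forecaster reasoned that the step would be strongly exothermic, so the transition state should sit early, with both forming bonds still long.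

Now we can turn to the calculation, starting with the height of the climb. The level is ωB97M-V/def2-TZVP//B3LYP-D3(BJ)/def2-SVP in the gas phase and the energies are given in free energy (low modes after Grimme, 1 atm), unless something else is named; a barrier is counted from the separated molecules. With the saddle point and the minima on both sides kept as optimised at B3LYP-D3(BJ)/def2-SVP, the barrier in free energy (low modes after Grimme, 1 atm) above the separated molecules in the gas phase comes to 8.0 kcal/mol at B3LYP-D3(BJ)/def2-SVP, 13.8 kcal/mol at B3LYP/6-31G(d), 9.7 kcal/mol at M06-2X/6-31G(d), 10.0 kcal/mol at ωB97X-D/def2-SVP and 11.1 kcal/mol at ωB97M-V/def2-TZVP. The blind forecast of 15.0 kcal/mol for the barrier in free energy (low modes after Grimme, 1 atm) above the separated molecules at ωB97M-V/def2-TZVP//B3LYP-D3(BJ)/def2-SVP in the gas phase was 3.9 kcal/mol too high.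

Next, look at the two partners at the saddle point. The electronic distortion energy of partner B at B3LYP-D3(BJ)/def2-SVP in the gas phase, 1.7 kcal/mol, is smaller than that of partner A, 3.2 kcal/mol. Next comes an electronic interaction energy of -10.9 kcal/mol between the two distorted partners at the transition state at B3LYP-D3(BJ)/def2-SVP in the gas phase.

Then there is the geometry. The saddle point carries a single imaginary frequency of 201i cm-1. Take the new carbon-carbon bond first: the optimised structure has a C6-C2 distance of 2.48 Å at the transition state. The forecast of 2.38 Å for C6-C2 was 0.10 Å too short, which counts as a hit. The carbon-oxygen partner of that bond appears in the same structure as an O3-C1 distance of 2.31 Å. The forecast of 2.05 Å for O3-C1 was 0.26 Å too short. The ring of the product closes with a C6-C2 distance of 1.56 Å at the product end of the path and an O3-C1 distance of 1.41 Å.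

One question remains, and that is the place of this saddle point along the path. Charges are IAO charges and bond orders are Wiberg bond orders in the IAO basis, at B3LYP-D3(BJ)/def2-SVP. The computed structure has a C6-C2 bond order of 0.19 at the transition state and an O3-C1 bond order of 0.22. Beside them stand a C6-O9 bond order of 1.44 and a C2-C1 bond order of 1.65. On average the two forming bonds stand at 17% of their change in bond order. The blind forecast that the transition state would be early holds: this is an early transition state.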